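Begin with what the drawing settles, and only that. In the nitrone `CC[N+:8](=[CH2:3])[O-:4]`, C3 carries two hydrogens and no other group, N8 carries the ethyl group, and O4 carries the formal negative charge. In the alkyne `COC(=O)CC[C:5]#[CH:7]`, C7 bears a single hydrogen, while C5 bears a chain of two methylene groups ending in the methyl ester. What has to be known next is how the two ends can meet.

Two orientations exist. On the substituted carbon at carbon path, `CC[N+:8](=[CH2:3])[O-:4].COC(=O)CC[C:5]#[CH:7]>>CC[N:8]1[CH2:3][C:5](CCC(=O)OC)=[CH:7][O:4]1`, C3-C5 and O4-C7 form, and the chain ends up on the ring carbon bonded to C3. On the substituted carbon at oxygen path, `CC[N+:8](=[CH2:3])[O-:4].COC(=O)CC[C:5]#[CH:7]>>CC[N:8]1[CH2:3][CH:7]=[C:5](CCC(=O)OC)[O:4]1`, C3-C7 and O4-C5 form, and the chain ends up on the ring carbon bonded to O4. Two bonds form on each path, C3-N8 drops to a single bond, C5-C7 drops from a triple to a double bond, and both products hold a ring of five atoms.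

What could be guessed from these drawings alone? The forecaster reasoned that joining C3 to the bare terminal carbon C7 would keep the new carbon-carbon bond away from the chain on C5. It thought that the smaller oxygen end would approach C5 with ease. The forecaster argued that the orbital coefficients would also pair C3 with C7 and O4 with C5. The forecaster expected that the substituted carbon at oxygen path would have the lower barrier. The forecaster reasoned that the remote ester group would pull only weakly, and it judged that the gap between the barriers would stay limited.

Unless the sentence names something else, read every energy as electronic energy at ωB97M-V/def2-TZVP on geometries from B3LYP-D3(BJ)/def2-SVP in the gas phase and every barrier as measured from the separated molecules.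

The blind forecast that the substituted carbon at oxygen path would have the lower barrier holds: the barrier in electronic energy above the separated molecules at ωB97M-V/def2-TZVP//B3LYP-D3(BJ)/def2-SVP in the gas phase on the substituted carbon at carbon path, 14.2 kcal/mol, is higher than that on the substituted carbon at oxygen path, 10.0 kcal/mol.

Now the size of the gap. The blind forecast of 2.0 kcal/mol for the gap by which the substituted carbon at oxygen path would lie below the other, both barriers taken in electronic energy above the separated molecules at ωB97M-V/def2-TZVP//B3LYP-D3(BJ)/def2-SVP in the gas phase, came out 2.2 kcal/mol too small.

How wide is that gap, then? In the calculation, the barrier in electronic energy above the separated molecules at ωB97M-V/def2-TZVP//B3LYP-D3(BJ)/def2-SVP in the gas phase of the substituted carbon at oxygen path lies 4.2 kcal/mol below that of the substituted carbon at carbon path. The substituted carbon at oxygen path is favoured over the substituted carbon at carbon path, of the paths computed.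

Does that order depend on the level? The barrier in electronic energy above the separated molecules at B3LYP-D3(BJ)/def2-SVP in the gas phase on the substituted carbon at carbon path, 8.4 kcal/mol, is higher than that on the substituted carbon at oxygen path, 2.9 kcal/mol.

And what of the products, measured against the starting molecules? The reaction energy in electronic energy between the separate, relaxed molecules of the two sides at ωB97M-V/def2-TZVP//B3LYP-D3(BJ)/def2-SVP in the gas phase on the substituted carbon at carbon path, -48.6 kcal/mol, is higher than that on the substituted carbon at oxygen path, -52.7 kcal/mol.

How far have the bonds come at the saddle points? The scale must be fixed beforehand: bond orders are Wiberg bond orders in the IAO basis and charges are IAO charges, at B3LYP-D3(BJ)/def2-SVP. The transition state is early in both paths. The new bonds of each path need separate numbers. C3-C5 stands at 36% of its change in bond order at the transition state of the substituted carbon at carbon path, and O4-C7 stands at 30% of its change in bond order. On the rival orientation, C3-C7 stands at 37% of its change in bond order at the transition state of the substituted carbon at oxygen path, and O4-C5 stands at 26% of its change in bond order.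

Where does the charge sit at these two structures? Take the nitrone carbon to begin with: the charge on C3 at the transition state of the substituted carbon at carbon path, -0.19 e, and that at the transition state of the substituted carbon at oxygen path, -0.18 e, are about the same. The alkyne carbons carry -0.09 e on C5 at the transition state of the substituted carbon at carbon path and -0.17 e on C7. On the rival path the same two atoms carry 0.02 e on C5 at the transition state of the substituted carbon at oxygen path and -0.27 e on C7. That leaves the oxygen of the nitrone, and there the charge on O4 at the transition state of the substituted carbon at oxygen path, -0.47 e, is more negative than that at the transition state of the substituted carbon at carbon path, -0.43 e.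

Does the barrier go with the charge on O4 at the transition state?

In this pair the lower barrier in electronic energy above the separated molecules at ωB97M-V/def2-TZVP//B3LYP-D3(BJ)/def2-SVP in the gas phase goes with the more negative charge on O4 at the transition state.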